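Question: for the step `CCOC(=O)C/[C:5]([CH2:9]C(=O)OCC)=[O+:6]/[O-:8]>>CCOC(=O)C/[C:5](=[CH:9]\C(=O)OCC)[O:6][OH:8]`, how high is the barrier, how long are the two bonds to H9 at the transition state, and where does that transition state stand on the path?

The forecaster reasoned that the ester group on C9 would make H9 more acidic. It also reasoned that this group would stabilize the negative charge developing at C9.

The step drawn here, read from left to right, is a 1,4-shift of a hydrogen from the syn alkyl group of a carbonyl oxide to its end oxygen.

As drawn, C9 is a methylene carbon that bears H9 and an ester group. C5 is joined to C9, to O6 and to a second methylene carbon, which carries another ester group. O6 has a formal positive charge and O8, the end oxygen, has a formal negative charge. H9-O8 forms and H9-C9 breaks. C9-C5 rises to a double bond and C5-O6 drops to a single bond. The product keeps O6 bonded to O8, and the former H9 now sits on O8. The transition state has the s-cis shape: the non-reacting carbonyl group on C9 has its oxygen on the same side of its bond to C9 as the forming double bond C9-C5.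

The forecaster expected conjugation with the ester group to develop already at the transition state. It reasoned that the barrier would therefore lie below that of an unactivated carbonyl oxide. The forecaster judged O8 to be the electron-rich end, and it thought that H9 would move with considerable proton character. The forecaster pictured a fairly symmetric hand-off of H9 between C9 and O8. The forecaster concluded that both bonds to H9 would be stretched to similar lengths, and that H9-O8 would be slightly the shorter of the two. It expected a central transition state.

Energies first: unless something else is named, an energy here is an electronic energy at B3LYP-D3(BJ)/def2-TZVP on geometries from B3LYP-D3(BJ)/def2-SVP in the gas phase, and a barrier is counted from the minimum at the reactant end of the path.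

The calculation finds a barrier in electronic energy above the minimum at the reactant end of the path at B3LYP-D3(BJ)/def2-TZVP//B3LYP-D3(BJ)/def2-SVP in the gas phase that comes to 12.7 kcal/mol. The blind forecast of 15.0 kcal/mol for the barrier in electronic energy above the minimum at the reactant end of the path at B3LYP-D3(BJ)/def2-TZVP//B3LYP-D3(BJ)/def2-SVP in the gas phase came out 2.3 kcal/mol too high. The whole step comes with a reaction energy in electronic energy between the minima at the two ends of the path at B3LYP-D3(BJ)/def2-TZVP//B3LYP-D3(BJ)/def2-SVP in the gas phase that comes to -21.3 kcal/mol.

Next comes the geometry of the moving hydrogen. On the carbon side, the optimised structures have H9-C9 measuring 1.11 Å at the reactant end of the path and H9-C9 measuring 1.32 Å at the transition state. The forecast of 1.32 Å for H9-C9 came out exactly right, which counts as a hit.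

The oxygen side of the path has H9-O8 measuring 0.97 Å at the product end of the path and H9-O8 measuring 1.39 Å at the transition state. The forecast of 1.28 Å for H9-O8 came out 0.11 Å too short.

The last part of the question needs a measure of bond change: the bond orders are of Wiberg's kind, in the IAO basis and the charges are IAO charges, at B3LYP-D3(BJ)/def2-SVP. The computed structure has H9-O8 with a bond order of 0.35 at the transition state and H9-C9 with a bond order of 0.52. Beside them stand C9-C5 with a bond order of 1.22 and C5-O6 with a bond order of 1.38. H9-O8 has covered 39% of the way to its product bond order, and H9-C9 has covered 41% of the way to its product bond order. At the transition state, H9-C9 and H9-O8 are about equally far along. On average the two forming and breaking bonds stand at 40% of their change in bond order at the transition state. The path has a single stage. The blind forecast that the transition state would be central does not hold: the saddle point is early.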